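Look at the two molecules before anything else. One partner is `CC[C:2](=[C:9]=N)[OH:5]`. Its carbon C2 carries an ethyl group and a hydroxyl group, O5 with its hydrogen H5, and C2 is drawn with a double bond to C9, which in turn is doubly bonded to a nitrogen that bears one hydrogen. The other partner is carbon dioxide, `O=[C:7]=[O:8]`, with C7 in the middle and O8 at one end. The product is `[H]/N=[C:9](\[C:7](=O)[OH:8])[C:2](CC)=[O:5]`.

What has to happen? C7-C9 forms. O8-H5 forms. O5-H5 breaks. In the drawing C2-C9 drops to a single bond, C2-O5 rises to a double bond, and C7-O8 drops to a single bond. Count the reacting atoms C2, O5, H5, O8, C7 and C9 and you have a ring of six atoms at the transition state.

What would you say from the structures alone? The forecaster reasoned that the cyclic arrangement of six atoms should let carbon-carbon bond formation and proton transfer run through a single transition state. It reasoned that O8 would hardly be basic until C7 had begun to take electron density from C9, so the carbon-carbon bond should change ahead of the proton shift. The forecaster judged carbon dioxide a poor electrophile and the stabilisation in the product small, so the transition state should sit midway. For the barrier, the forecaster argued that carbon dioxide would have to bend and that the proton would have to cross the ring, so a demanding climb was expected.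

Now walk along the path with me. Two conventions come with us: by bond order is meant the Wiberg bond order in the IAO basis, by charge the IAO charge, and barriers are counted from the complex of the two partners; unless something else is named they are given in electronic energy, in the gas phase, at B3LYP-D3(BJ)/def2-SVP.

Where do the atoms stand near the reactant end? Keep your eye on the gap between the two carbons and on the hydrogen: at 6% of the stretch of the path in which the bonds change the electronic energy at B3LYP-D3(BJ)/def2-SVP in the gas phase is 10.7 kcal/mol above the complex of the two partners, with C7-C9 at 2.37 Å (bond order 0.09), O8-H5 at 1.81 Å (0.06), O5-H5 at 0.97 Å (0.79).

Next, look at the same three contacts around the middle of the stretch. The calculation gives this: at 51% of that stretch the energy is 16.7 kcal/mol, with C7-C9 at 1.92 Å (bond order 0.46), O8-H5 at 1.61 Å (0.16), O5-H5 at 1.01 Å (0.68).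

Where is the top of the path? According to the calculation, the transition state lies at 45% of the stretch of the path in which the bonds change. On its position: the blind forecast that the transition state would be central does not hold: judged by how far the bond changes have come, the transition state is early.

Do the bonds change in one go or in turn? For the carbon-carbon bond, C7-C9 is half changed at 51% of the stretch of the path in which the bonds change. For the proton's new bond, O8-H5 is half changed at 78% of that stretch. On the sequence: the blind forecast that C7-C9 would change before O8-H5 along the path holds: along the path C7-C9 changes before O8-H5. And the two bonds to hydrogen? The calculation says that along the path O5-H5 and O8-H5 change together. On the shape of the path: the blind forecast that the path would run in one stage holds: the path runs in one stage.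

How high is the climb? The calculation gives a 17.0 kcal/mol barrier in electronic energy above the complex of the two partners at B3LYP-D3(BJ)/def2-SVP in the gas phase. With energies taken on the same geometries, it gives a 22.9 kcal/mol barrier in electronic energy above the complex of the two partners at ωB97M-V/def2-TZVP//B3LYP-D3(BJ)/def2-SVP in the gas phase. On the height: the blind forecast of 29.0 kcal/mol for the barrier in electronic energy above the complex of the two partners at B3LYP-D3(BJ)/def2-SVP in the gas phase came out 12.0 kcal/mol too high.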